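`CC(C)O[C@H:7]1[CH:4]=[CH:8][S:3]1`

The bonds to be made and broken are those among the ring atoms S3, C7, C4 and C8 in `CC(C)O[C@H:7]1[CH:4]=[CH:8][S:3]1>>CC(C)O/[CH:7]=[CH:4]/[CH:8]=[S:3]`. As drawn, from left to right, this step is a four-electron ring opening of a 2H-thiete. The reactant is a four-membered ring with a double bond between C4 and C8, and each of these two carbons bears one hydrogen. C7 is the saturated ring carbon, a stereocentre bearing one hydrogen and the oxygen of an isopropoxy group. S3 bears no substituent and is bonded to C7 and C8. S3-C7 breaks, and the ring opens. C4-C7 rises to a double bond, C8-C4 drops to a single bond, and S3-C8 rises to a double bond. The product is an open chain with terminal sulfur S3, and the isopropoxy oxygen on C7 stands trans to C8 across the new double bond. The geometries come from B3LYP-D3(BJ)/def2-SVP; the barriers, electronic energies in the gas phase, count from the reactant at its lowest located minimum. From B3LYP-D3(BJ)/def2-SVP to ωB97M-V/def2-TZVP this step's barrier goes from 6.6 kcal/mol to 11.9 kcal/mol: by +5.3 kcal/mol. In its class the 106 steps computed alike have a median move of +6.3 kcal/mol; the middle eight tenths reach from +5.5 kcal/mol to +7.8 kcal/mol: this step lies under the lower end of that span. What carries over to a next step computed alike is the barrier at B3LYP-D3(BJ)/def2-SVP plus the class's median, with an allowance of 1.5 kcal/mol, as an estimate of the barrier at ωB97M-V/def2-TZVP: no fewer than eight of ten counted steps lay within the allowance. Left as they are, this step's two barriers are 5.3 kcal/mol apart; the class's median added gives a sum of 12.9 kcal/mol, 1.0 kcal/mol away: within the allowance; that allowance is the span's longer side from the median: a step can lie beyond the end nearer the median and within the allowance. This step is itself among the 106 steps counted.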